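Take the bonds to be made and broken, by their atom labels, in the reaction as drawn: `O=[C:5]=[CH:2]/[CH:1]=[CH:6]\[CH:8]=[CH:7]/Oc1ccccc1>>O=[C:5]1[CH:2]=[CH:1][CH:6]=[CH:8][C@@H:7]1Oc1ccccc1`. The step drawn here, read from left to right, is a six-electron ring closure of a dienylketene to a cyclohexa-2,4-dienone.

One bond forms, C5-C7, and none breaks. C5 and C7 are the two ends of a six-carbon chain, and the other changes are changes of bond order along that chain. C5-C2 drops to a single bond, C2-C1 rises to a double bond, C1-C6 drops to a single bond, C6-C8 rises to a double bond, and C8-C7 drops to a single bond.

In the reactant, C5 is the central carbon of the ketene: it carries the oxygen by one double bond and C2 by another, and it bears no hydrogen. C7, at the other end of the chain, carries one hydrogen and a phenoxy group, joined through its oxygen. C2, C1, C6 and C8 each carry one hydrogen. The phenyl ring stands on that oxygen, and none of its bonds is on the list of changes. The double bond C1-C6 is drawn cis, with C2 and C8 on the same side of it. The double bond C8-C7 is drawn cis as well, with C6 and the phenoxy oxygen on the same side.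

The new C5-C7 bond closes a six-membered carbon ring. C5 is now a ring ketone carbon that keeps its oxygen. C7 is now a saturated ring carbon bearing its hydrogen and the phenoxy group, and it is drawn as a stereocentre with one defined configuration.

Both barriers are electronic energies in the gas phase, counted from the reactant at its lowest located minimum, on geometries from B3LYP-D3(BJ)/def2-SVP. This step's barrier is 20.7 kcal/mol at B3LYP-D3(BJ)/def2-SVP and 22.7 kcal/mol at B3LYP-D3(BJ)/def2-TZVP: it moves by +2.0 kcal/mol. The class's own record, 83 steps computed alike: a median move of +1.3 kcal/mol, eight of ten from +0.9 kcal/mol to +1.8 kcal/mol: this step lies over the upper end of that span. A next step of this class computed alike: its barrier at B3LYP-D3(BJ)/def2-SVP plus the class's median, give or take 0.5 kcal/mol, is what to expect at B3LYP-D3(BJ)/def2-TZVP: it held in eight of ten or more of these steps. For this step the sum is 22.0 kcal/mol and the barrier at B3LYP-D3(BJ)/def2-TZVP 22.7 kcal/mol: 0.7 kcal/mol apart, outside the allowance; taken as it is, the barrier at B3LYP-D3(BJ)/def2-SVP misses that at B3LYP-D3(BJ)/def2-TZVP by 2.0 kcal/mol; this step is one of the 83 steps counted.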